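Which groups sit on the reacting atoms in `CC[N-:9]/[N+:1](C)=[N:6]/C.O=[N+]([O-])[CH:4]=[CH2:7]>>CC[N:9]1[N:1](C)[N:6](C)[C@H:4]([N+](=O)[O-])[CH2:7]1`? Along the three-nitrogen chain of the first reactant, N9 carries an ethyl group and a formal negative charge, N1 in the middle carries a methyl group and a formal positive charge, and N6 carries a methyl group. On the alkene, C4 carries the nitro group and one hydrogen, and C7 is a methylene end.

As drawn, from left to right, this step is a 1,3-dipolar cycloaddition of an azimine to an alkene.

Which new bonds join the two molecules? Two bonds form: N6-C4 links the methyl-bearing end of the chain to the nitro-bearing carbon, and N9-C7 links the ethyl-bearing end to the methylene carbon.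

What becomes of the drawn double bonds? N6-N1 drops to a single bond, and C4-C7 drops to a single bond.

What stands at the end of the drawing? The product `CC[N:9]1[CH2:7][C@@H:4]([N+](=O)[O-])[N:6](C)[N:1]1C` is a five-membered ring of three adjacent nitrogens and two adjacent carbons. The formal charges on N9 and N1 are gone, and C4 is a stereocentre, drawn with one configuration.

Each barrier stands above the separated molecules; a solvent model enters by single points alone, on the geometries optimised in the gas phase; the barriers told here are electronic energies, all at B3LYP-D3(BJ)/def2-SVP. The transition state computed for this step is the exo one.

In the gas phase this step's barrier is 3.6 kcal/mol; in a conductor-like polarizable continuum model of acetonitrile it is 5.0 kcal/mol: the change of medium shifts the barrier by +1.4 kcal/mol.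

Taking the 203 counted steps of the class together, the barrier shifts by a median of +4.1 kcal/mol, in eight of ten steps by +1.7 kcal/mol to +6.3 kcal/mol; this step is one of the counted; it lies below that span.

When a further step of the class is taken up, the barrier in the gas phase plus 4.1 kcal/mol serves as the estimate of the one in the conductor-like model of acetonitrile; the margin that goes with the estimate is 2.4 kcal/mol (so far does the span reach from its median); such a margin leaves the continuum model's own error aside; with 2.4 kcal/mol of margin on 4.1 kcal/mol, eight cases of ten share the sign of the shift, while its size runs from +1.7 kcal/mol to +6.3 kcal/mol.

This step's barrier by the rule is 3.6 kcal/mol plus 4.1 kcal/mol, which is 7.7 kcal/mol; in the conductor-like model of acetonitrile the calculation finds 5.0 kcal/mol, so that 2.7 kcal/mol lies between the two, outside the margin; with nothing added the gap would be 1.4 kcal/mol: on this step the rule does worse than leaving the barrier as it is.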